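Let me look at what is drawn. I have `[N-:3]=[N+:5]=[O:2]`: a straight chain of three atoms, with N3 at one end, N5 in the middle and O2 at the other end. N3 bears the formal negative charge and N5 the formal positive one. I also have `COC(=O)C[C:4]#[CH:6]`: a terminal alkyne. C6 bears a hydrogen and nothing else. C4 bears a methylene. The methylene stands between C4 and the ester group.

Now the fork. Both ends of the chain must bond to the alkyne carbons, and two pairings exist. I write one out: `[N-:3]=[N+:5]=[O:2].COC(=O)C[C:4]#[CH:6]>>COC(=O)C[c:4]1[n:3][n:5][o:2][cH:6]1`. Here N3-C4 forms and O2-C6 forms. This is the substituted carbon at nitrogen path. The other pairing swaps the ends: O2-C4 forms and N3-C6 forms. This is the substituted carbon at oxygen path. In `COC(=O)C[c:4]1[cH:6][o:2][n:5][n:3]1` C4 is joined to N3, and in `COC(=O)C[c:4]1[cH:6][n:3][n:5][o:2]1` C4 is joined to O2. Each product has a ring of five atoms.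

What should each pairing do? A forecaster saw the structures alone. The forecaster reasoned, probably mistakenly, that N3 would be the nucleophilic end of the chain, a role that in this molecule usually falls to the oxygen. From its premise, it thought that O2 would be a reluctant bond former. It reasoned that the filled pi orbital of the alkyne would have its larger coefficient on C4, and that N3 would best go there, but this premise is probably mistaken too: in such an alkyne the larger coefficient usually lies on the terminal carbon, C6. From its premises, the forecaster judged that the reverse pairing would ask the supposedly poor oxygen end to bond to the substituted carbon. The forecaster expected that the substituted carbon at nitrogen path would have the lower barrier.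

Here the level is ωB97M-V/def2-TZVP//B3LYP-D3(BJ)/def2-SVP in the gas phase, energies are told in electronic energy and a barrier is measured from the separated molecules, save where something else is named. On the barriers: the blind forecast that the substituted carbon at nitrogen path would have the lower barrier does not hold: the barrier in electronic energy above the separated molecules at ωB97M-V/def2-TZVP//B3LYP-D3(BJ)/def2-SVP in the gas phase on the substituted carbon at nitrogen path, 28.6 kcal/mol, and that on the substituted carbon at oxygen path, 28.2 kcal/mol, are about the same.

I go to the geometry now. By bond order is meant the Wiberg bond order in the IAO basis, by charge the IAO charge, at B3LYP-D3(BJ)/def2-SVP. Both saddle points hold the reacting atoms in a ring of five atoms. I take the pairing of N3 with C4. Its saddle point has lengths of 2.11 Å for O2-C6 and 2.06 Å for N3-C4 at the transition state of the substituted carbon at nitrogen path. I set the two forming bonds side by side: N3-C4 and O2-C6 are about equally far along at the transition state of the substituted carbon at nitrogen path. Now the pairing of O2 with C4. Its saddle point has lengths of 2.18 Å for O2-C4 and 2.01 Å for N3-C6 at the transition state of the substituted carbon at oxygen path. Where on the path do these saddle points lie? The transition state is early in both paths.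

I set the two barriers against each other. The barrier in electronic energy above the separated molecules at ωB97M-V/def2-TZVP//B3LYP-D3(BJ)/def2-SVP in the gas phase of the substituted carbon at oxygen path and that of the substituted carbon at nitrogen path lie 0.4 kcal/mol apart, which counts as about the same. I write the verdict down plainly: the substituted carbon at oxygen path and the substituted carbon at nitrogen path lie too close to name a winner.

What about the atoms at the saddle points? I begin with the nitrogen end. The charge on N3 at the transition state of the substituted carbon at nitrogen path, -0.16 e, and that at the transition state of the substituted carbon at oxygen path, -0.14 e, are about the same. Then the oxygen end, pairing by pairing. With N3 on C4 the calculation has a charge of -0.27 e on O2 at the transition state of the substituted carbon at nitrogen path. With O2 on C4 it has a charge of -0.29 e on O2 at the transition state of the substituted carbon at oxygen path. I turn to the alkyne carbons. The saddle point with N3 on C4 has a charge of -0.15 e on C6 at the transition state of the substituted carbon at nitrogen path and a charge of -0.02 e on C4. The saddle point with O2 on C4 has a charge of 0.03 e on C4 at the transition state of the substituted carbon at oxygen path and a charge of -0.20 e on C6.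

What of the two products? The reaction energy in electronic energy between the separate, relaxed molecules of the two sides at ωB97M-V/def2-TZVP//B3LYP-D3(BJ)/def2-SVP in the gas phase on the substituted carbon at nitrogen path, -47.8 kcal/mol, and that on the substituted carbon at oxygen path, -47.7 kcal/mol, are about the same.

One last look at the barriers. The barrier in electronic energy above the separated molecules at B3LYP-D3(BJ)/def2-SVP in the gas phase on the substituted carbon at nitrogen path, 23.4 kcal/mol, and that on the substituted carbon at oxygen path, 22.6 kcal/mol, are about the same.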